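`Cl/[CH:6]=[CH:8]\[CH:2]=[CH2:9].c1coc([CH:4]=[O:5])n1>>Cl[C@H:6]1[CH:8]=[CH:2][CH2:9][C@@H:4](c2ncco2)[O:5]1`

`Cl/[CH:6]=[CH:8]\[CH:2]=[CH2:9].FC(F)[CH:4]=[O:5]>>FC(F)[C@H:4]1[CH2:9][CH:2]=[CH:8][C@@H:6](Cl)[O:5]1`

Each of the two reactions drawn here, read from left to right, is a hetero-Diels-Alder reaction of a diene with a heterodienophile.

Both the oxazol-2-yl member and the difluoromethyl member use the same diene: a chain of four carbons, C6, C8, C2 and C9, with a double bond at each end, a chlorine on C6 and a bare methylene end at C9. The partner in each case is an aldehyde, whose carbon is C4 and whose oxygen is O5. The same changes happen in both. Two new bonds form, C9-C4 and C6-O5, and these close the ring. C4-O5 drops to a single bond. C9-C2 and C8-C6 drop to single bonds, and C2-C8 rises to a double bond. No atom leaves. The one group that is changed stands directly on C4, an atom that takes on a new bond. In the oxazol-2-yl member it is a five-membered ring holding one oxygen and one nitrogen, attached through the ring carbon that lies between those two. In the difluoromethyl member it is a single carbon carrying two fluorines and one hydrogen. Each product is a six-membered ring of five carbons and one oxygen, with the chlorine on C6 and the changed group on C4, both of these carbons bonded to O5.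

Which barrier is the lower is said only for gaps over 1.0 kcal/mol; a barrier means, for both members, the height above the separated molecules; electronic energy and the gas phase apply to every barrier here; no structure is optimised anew for either level: the geometries are those of B3LYP-D3(BJ)/def2-SVP. Each member's transition state is the exo one; the endo paths are not compared here.

For the oxazol-2-yl member the barrier at B3LYP/def2-SVP is 33.5 kcal/mol, for the difluoromethyl member it is 27.8 kcal/mol, a gap of 5.7 kcal/mol with the difluoromethyl member as the lower.

At B3LYP-D3(BJ)/def2-SVP the calculation gives 24.6 kcal/mol for the oxazol-2-yl member and 19.7 kcal/mol for the difluoromethyl member; the difluoromethyl member's is the lower by 4.9 kcal/mol.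

With the change of level the oxazol-2-yl member's barrier moves by -8.9 kcal/mol and the difluoromethyl member's by -8.1 kcal/mol; the difluoromethyl member's barrier less the oxazol-2-yl member's makes a gap of -5.7 kcal/mol before the change and of -4.9 kcal/mol after, a move of 0.8 kcal/mol.

Across 1,481 counted pairs of 1,344 reactions in this class, the same change of level moves a barrier by 7.6 kcal/mol in the median and a pair's gap by 0.4 kcal/mol, sizes without sign; eight of ten gaps move by 1.1 kcal/mol or less; the order that is called at B3LYP/def2-SVP, in 1,115 pairs, stands at B3LYP-D3(BJ)/def2-SVP in 1,007, is turned round in 6 and is too close to call in 102; this pair is among those counted.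

For a further pair of this class, the gap at B3LYP/def2-SVP carries over to B3LYP-D3(BJ)/def2-SVP as it is, within 1.1 kcal/mol in eight cases of ten; the barriers themselves move at least twice as far: 7.6 kcal/mol in the median against 0.4 kcal/mol; none of these numbers says how accurate either level is.

With 0.8 kcal/mol, the move of this pair's gap lies within the allowance of 1.1 kcal/mol; the order of the two holds, with the difluoromethyl member the lower at B3LYP/def2-SVP as at B3LYP-D3(BJ)/def2-SVP.

How often such an estimate holds was counted on some computed cases of the class; for further cases it may hold less often.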